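Start with what you can read off the drawing: `C[N+:9](=[CH2:7])[N-:3]C(=O)C(F)(F)F.OC[C:2]#[CH:1]>>C[N:9]1[CH2:7][C:2](CO)=[CH:1][N:3]1C(=O)C(F)(F)F`. In `C[N+:9](=[CH2:7])[N-:3]C(=O)C(F)(F)F`, C7 is a methylene end doubly bonded to N9. N9 carries a methyl group and a formal plus charge, and N3 carries a formal minus charge and the trifluoroacetyl group. In `OC[C:2]#[CH:1]`, C1 is the end carbon of the triple bond, still with its hydrogen, and C2 is the inner carbon, bearing the hydroxymethyl group. Two bonds form, C7-C2 and N3-C1, while C7-N9 drops to a single bond and C2-C1 drops to a double bond. The product `CN1CC(CO)=CN1C(=O)C(F)(F)F` has a five-membered ring.

Now swap the hydroxymethyl group for a trifluoromethyl group: `C[N+:9](=[CH2:7])[N-:3]C(=O)C(F)(F)F.FC(F)(F)[C:2]#[CH:1]>>C[N:9]1[CH2:7][C:2](C(F)(F)F)=[CH:1][N:3]1C(=O)C(F)(F)F`. Where does the change sit? Directly on C2, an atom of the new bond C7-C2. Nothing else in the drawing differs. So you have three questions to ask. What happens to the barrier? What happens at C7-C2? And what happens at N3-C1, on the neighbouring carbon?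

Take the barrier. What follows is electronic energy at ωB97M-V/def2-TZVP on geometries from B3LYP-D3(BJ)/def2-SVP in the gas phase, with each barrier counted from the separated molecules, wherever nothing else is named. In the calculation, from the trifluoromethyl member to the hydroxymethyl member the barrier in electronic energy above the separated molecules at ωB97M-V/def2-TZVP//B3LYP-D3(BJ)/def2-SVP in the gas phase goes up by 3.3 kcal/mol, from 7.7 kcal/mol to 11.0 kcal/mol. Beside that pair of barriers stands a second pair: the barrier in electronic energy above the separated molecules at B3LYP-D3(BJ)/def2-SVP in the gas phase for the hydroxymethyl member, 4.5 kcal/mol, is higher than that for the trifluoromethyl member, 1.8 kcal/mol.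

Next, the two transition states, bond by bond. The bond orders are of Wiberg's kind, in the IAO basis, at B3LYP-D3(BJ)/def2-SVP. Begin with C7-C2, the bond at the changed carbon. How long is it? C7-C2 at the transition state of the hydroxymethyl member, 2.18 Å, is shorter than that bond at the transition state of the trifluoromethyl member, 2.27 Å. And how far has it come? The share of its change in bond order that C7-C2 has made at the transition state of the trifluoromethyl member, 26%, is smaller than that at the transition state of the hydroxymethyl member, 32%.

Now move across to N3-C1. The optimised structures have an N3-C1 distance of 2.30 Å at the transition state of the hydroxymethyl member and an N3-C1 distance of 2.27 Å at the transition state of the trifluoromethyl member. What about its bond order? The share of its change in bond order that N3-C1 has made at the transition state of the trifluoromethyl member, 22%, and that at the transition state of the hydroxymethyl member, 22%, are about the same.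

How do the two bonds compare within the trifluoromethyl member? C7-C2 and N3-C1 are about equally far along at the transition state of the trifluoromethyl member. And where on the path do you find these saddle points? The transition state is early in both members.

Where does each step end? The reaction energy in electronic energy between the separate, relaxed molecules of the two sides at ωB97M-V/def2-TZVP//B3LYP-D3(BJ)/def2-SVP in the gas phase for the trifluoromethyl member, -65.8 kcal/mol, is lower than that for the hydroxymethyl member, -59.9 kcal/mol.

Does the barrier go with the C7-C2 distance at the transition state in this pair?

In this pair the lower barrier in electronic energy above the separated molecules at ωB97M-V/def2-TZVP//B3LYP-D3(BJ)/def2-SVP in the gas phase goes with the longer C7-C2 distance at the transition state.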